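`c1ccc([C:1]#[N+:9][S-:6])cc1.c1coc([C:3]#[CH:4])c1>>c1ccc(-[c:1]2[n:9][s:6][cH:4][c:3]2-c2ccco2)cc1`

`c1ccc([C:1]#[N+:9][S-:6])cc1.C1CC1[C:3]#[CH:4]>>c1ccc(-[c:1]2[n:9][s:6][cH:4][c:3]2C2CC2)cc1`

As drawn, from left to right, either reaction is a 1,3-dipolar cycloaddition of a nitrile sulfide to an alkyne.

The one swap between the two structures is the group on C3 of the alkyne: a 2-furyl group in the 2-furyl member, a cyclopropyl group in the cyclopropyl member. C3 gains a bond in the reaction, so the swapped group sits directly on a reacting atom. Everything else is shared. The nitrile sulfide is the same molecule in both members: a phenyl ring on C1, then the chain C1, N9, S6, with a triple bond between C1 and N9, a positive formal charge on N9 and a negative one on S6. The alkyne is terminal: C3 is triple-bonded to C4, and C4 carries a hydrogen. Two bonds form: C1-C3, from the nitrile carbon to the substituted alkyne carbon, and S6-C4, from sulfur to the end carbon of the alkyne. No bond breaks; C1-N9 and C3-C4 stay in place as ring bonds of the product. Each product is an isothiazole, a five-membered ring of three carbons, one nitrogen and one sulfur, with the phenyl ring and the swapped group on neighbouring carbons and a hydrogen on the third carbon. The furan ring of the 2-furyl member, bonded through the carbon next to its oxygen, and the three-membered ring of the cyclopropyl member come through intact.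

Two barriers that lie 1.0 kcal/mol or less apart count as too close to call; every barrier below is an electronic energy at B3LYP-D3(BJ)/def2-SVP; for either member a barrier is the height above the separated molecules; one set of geometries, from the gas phase, serves both media.

The barriers in the gas phase are 6.3 kcal/mol for the 2-furyl member and 8.8 kcal/mol for the cyclopropyl member; between the two lies a gap of 2.5 kcal/mol, the 2-furyl member being the lower.

The 2-furyl member comes to a barrier of 9.3 kcal/mol in a conductor-like polarizable continuum model of acetonitrile, the cyclopropyl member to one of 11.4 kcal/mol; the 2-furyl member's is the lower by 2.1 kcal/mol.

With the change of medium the 2-furyl member's barrier moves by +3.0 kcal/mol and the cyclopropyl member's by +2.6 kcal/mol; taken as the cyclopropyl member's barrier less the 2-furyl member's, the gap is +2.5 kcal/mol in the gas phase and +2.1 kcal/mol in the conductor-like model of acetonitrile, a move of 0.4 kcal/mol.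

Taking the counted pairs of the class together, 343 pairs of 273 reactions, by size, the median move is 2.4 kcal/mol for a barrier and 0.2 kcal/mol for a gap, and eight gaps of ten move by 0.6 kcal/mol or less; of the 116 pairs whose gap is called in the gas phase, the order in the conductor-like model of acetonitrile is the same in 87, the reverse in none and too close to call in 29; the count takes in this pair too.

With a further pair of the class in view, carry the gap over from the gas phase to the conductor-like model of acetonitrile unchanged and allow 0.6 kcal/mol, which covers eight cases of ten; a barrier by itself moves by 2.4 kcal/mol in the median, at least twice as far as a gap (0.2 kcal/mol); the 0.6 kcal/mol comes from the spread of the gaps' moves and says nothing of the error of the continuum model.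

Worked on this pair: a move of 0.4 kcal/mol, within the allowance of 0.6 kcal/mol; the pair's order holds: the 2-furyl member has the lower barrier in the gas phase and in the conductor-like model of acetonitrile.

How often such an estimate holds was counted on some computed cases of the class; for further cases it may hold less often.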